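The molecule `C[C@@:3]1(CC#N)[CH2:4][O:5][C:7]1=O` holds a four-membered ring. Going round it, C3 is joined to C4, C4 to O5, O5 to C7 and C7 back to C3. C3 bears a methyl group and a cyanomethyl group, and it is a stereocentre as drawn. C4 is a methylene group between C3 and the ring oxygen O5. C7 is the carbonyl carbon: it holds the exocyclic oxygen and is bonded to O5, and these atoms form the ester group of the ring. The cyano group is separated from C3 by one methylene group.

With its labels, the step is `C[C@@:3]1(CC#N)[CH2:4][O:5][C:7]1=O>>C[C:3](CC#N)=[C:7]=O.[CH2:4]=[O:5]`. On the right stand `C[C:3](=[C:7]=O)CC#N` and `[CH2:4]=[O:5]`. Comparing the two sides, C3-C4 breaks and O5-C7 breaks, so the ring is gone. C3-C7 rises to a double bond, and C4-O5 rises to a double bond. The methyl group, the cyanomethyl group and the carbonyl oxygen stay on the atoms that hold them on the left. C3 and C7 end up in one fragment, C4 and O5 in the other, and C3 is no stereocentre on the right.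

The step drawn here, read from left to right, is a [2+2] cycloreversion of a beta-lactone to a ketene and a carbonyl compound.

Two bonds must break here, and several things are open. How high does the energy stand at the top of the path? Where along the path does that top lie? Do the two breaking bonds go together, or one after the other? And what is left of them at the far side of the stretch in which they change?

Energies and bond orders are needed from here on. Unless something else is named, an energy here is an electronic energy at B3LYP-D3(BJ)/def2-SVP in the gas phase, and a barrier is counted from the minimum at the reactant end of the path. By bond order is meant the Wiberg bond order in the IAO basis.

On the way up, the two lengths to watch are those of the ring bonds that break, with their bond orders beside them. 23% into the stretch of the path in which the bonds change, the electronic energy at B3LYP-D3(BJ)/def2-SVP in the gas phase stands at 29.4 kcal/mol above the minimum at the reactant end of the path; C3-C4 is 1.75 Å long (bond order 0.86), O5-C7 is 1.40 Å long (0.94).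

Now the top of the path, which is the transition state. The calculation places the step at a barrier of 61.0 kcal/mol in electronic energy above the minimum at the reactant end of the path at B3LYP-D3(BJ)/def2-SVP in the gas phase. Beside it stands a barrier of 65.5 kcal/mol in electronic energy above the minimum at the reactant end of the path at ωB97M-V/def2-TZVP//B3LYP-D3(BJ)/def2-SVP in the gas phase. As for its place, the transition state comes at 69% of the stretch of the path in which the bonds change, and judged by how far the bond changes have come, the transition state is late.

That leaves the two breaking bonds. Do they go together, or one after the other? Along the path the bonds change in one stage. C3-C4 reaches half of its change at 58% of the stretch of the path in which the bonds change, and O5-C7 reaches half of its change at 60% of that stretch. At the transition state, C3-C4 and O5-C7 are about equally far along.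

What is left of the ring bonds at the far side of the stretch? The atoms to look at are the same four, now with C4 and O5 as one pair and C3 and C7 as the other. 99% into the stretch of the path in which the bonds change, the electronic energy at B3LYP-D3(BJ)/def2-SVP in the gas phase stands at 49.3 kcal/mol above the minimum at the reactant end of the path; C3-C4 is 2.58 Å long (bond order 0.06), O5-C7 is 2.32 Å long (0.05). At 99% of that stretch the path is not yet at its end: the energy there lies 16.0 kcal/mol above the minimum at the product end of the path. The step has a reaction energy of 33.3 kcal/mol in electronic energy between the minima at the two ends of the path at B3LYP-D3(BJ)/def2-SVP in the gas phase.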